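In the alkene `C[C:3](C)=[CH:5]CC#N`, C3 carries two methyl groups, while C5 carries a hydrogen and a cyanomethyl group. The partner `[CH:1]#[N+:6][S-:7]` is a nitrile sulfide, a chain in which N6 stands between C1 and S7, and here C1 bears a hydrogen. In `FC(F)(F)[C:1]#[N+:6][S-:7]`, a trifluoromethyl group takes the place of that hydrogen on C1, and S7 at the other end carries no group. The alkene is identical in the two members, and so is the way the ends pair up: C1 goes to C5 and S7 goes to C3. The hydrogen member is drawn as `[CH:1]#[N+:6][S-:7].C[C:3](C)=[CH:5]CC#N>>C[C:3]1(C)[S:7][N:6]=[CH:1][C@H:5]1CC#N`, and the trifluoromethyl member as `FC(F)(F)[C:1]#[N+:6][S-:7].C[C:3](C)=[CH:5]CC#N>>C[C:3]1(C)[S:7][N:6]=[C:1](C(F)(F)F)[C@@H:5]1CC#N`. The new bonds are C1-C5 and S7-C3, C1-N6 drops from a triple to a double bond, and C5-C3 drops to a single bond. Each product, such as `C[C:3]1(C)[S:7][N:6]=[CH:1][C@H:5]1CC#N`, holds a five-membered ring. In the ring, C3 keeps both methyl groups and C5 keeps the cyanomethyl group. The one change sits directly on C1, an atom that gains a bond.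

The forecaster reasoned that the occupied pi orbital of the alkene would donate into the empty orbital of the dipole. It reasoned that anything lowering that empty orbital should narrow the gap between the two orbitals and lower the barrier. The forecaster expected the trifluoromethyl group to do this through inductive withdrawal at C1. The forecaster argued that the size of the group should offset part of this gain. The forecaster thought this cost would stay mild because C1 would bond to the carbon with a hydrogen and a flexible chain. The forecaster expected the trifluoromethyl member to have the lower barrier, by a gap that would be the electronic gain less that cost.

Unless something else is named, an energy here is an electronic energy at ωB97M-V/def2-TZVP on geometries from B3LYP-D3(BJ)/def2-SVP in the gas phase, and a barrier is counted from the separated molecules. The blind forecast that the trifluoromethyl member would have the lower barrier holds: the barrier in electronic energy above the separated molecules at ωB97M-V/def2-TZVP//B3LYP-D3(BJ)/def2-SVP in the gas phase for the trifluoromethyl member, 7.0 kcal/mol, is lower than that for the hydrogen member, 9.8 kcal/mol. As to the size of the gap, the blind forecast of 3.0 kcal/mol for the gap by which the trifluoromethyl member would lie below the other, both barriers taken in electronic energy above the separated molecules at ωB97M-V/def2-TZVP//B3LYP-D3(BJ)/def2-SVP in the gas phase, came out 0.2 kcal/mol too large, which counts as a hit. In the calculation, the barrier in electronic energy above the separated molecules at ωB97M-V/def2-TZVP//B3LYP-D3(BJ)/def2-SVP in the gas phase of the trifluoromethyl member lies 2.8 kcal/mol below that of the hydrogen member.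

Now the transition state of each member. By bond order is meant the Wiberg bond order in the IAO basis, at B3LYP-D3(BJ)/def2-SVP. The changed group stands on C1. The bond to ask about next is C1-C5, then S7-C3, and then how evenly the two change. For these questions, the two members are about the same in the mean share of their change in bond order that the two forming bonds have made, the share of its change in bond order that C1-C5 has made, the share of its change in bond order that S7-C3 has made and the synchronicity, all at the transition state. The transition state is early in both members. The step ends in the ring product of each member. For that end point, the reaction energy in electronic energy between the separate, relaxed molecules of the two sides at ωB97M-V/def2-TZVP//B3LYP-D3(BJ)/def2-SVP in the gas phase for the hydrogen member, -51.8 kcal/mol, is higher than that for the trifluoromethyl member, -61.5 kcal/mol. Both members also have a barrier at the level of the geometries, and the barrier in electronic energy above the separated molecules at B3LYP-D3(BJ)/def2-SVP in the gas phase for the trifluoromethyl member, 1.0 kcal/mol, is lower than that for the hydrogen member, 4.8 kcal/mol.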